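Start at the reactant end of the path, where every bond is still as drawn, and read the whole reaction with its labels: `N#Cc1cccc([N:6]=[N+:3]=[N-:1])c1.N#C/[CH:8]=[CH:2]/C#N>>N#Cc1cccc([N:6]2[N:3]=[N:1][C@H:2](C#N)[C@H:8]2C#N)c1`. What do you have on the left? The azide `N#Cc1cccc([N:6]=[N+:3]=[N-:1])c1`: a benzene ring with a cyano group on one carbon and a chain of three nitrogens on another, with one ring carbon between those two positions. N6 is the nitrogen bonded to the ring, N3 stands in the middle of the chain with a formal positive charge, and N1 is at the open end with a formal negative charge. And the partner? The alkene `N#C/[CH:8]=[CH:2]/C#N`: C2 and C8 joined by a double bond, each of the two carbons bearing one cyano group and one hydrogen.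

As drawn, from left to right, this step is a 1,3-dipolar cycloaddition of an azide to an alkene.

Now, what has to change? Look at the right-hand side, `N#Cc1cccc([N:6]2[N:3]=[N:1][C@H:2](C#N)[C@H:8]2C#N)c1`. That molecule carries a new ring of five atoms. Go round it and you pass N6, N3, N1, C2 and C8. Two bonds form: N6-C8 and N1-C2. N6-N3 drops to a single bond, and C8-C2 drops to a single bond. Each of C2 and C8 keeps its cyano group, and the benzene ring with its own cyano group stays on N6. The drawing leaves open how high the path climbs, where its top lies and in what order the new bonds change.

To follow the path you need two conventions. Here the level is B3LYP-D3(BJ)/def2-SVP in the gas phase, energies are told in electronic energy and a barrier is measured from the complex of the two partners, save where something else is named. Also, the bond orders are of Wiberg's kind, in the IAO basis and the charges are IAO charges.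

Now keep your eye on N6 and C8, and on N1 and C2. 25% of the way along the stretch of the path in which the bonds change, the electronic energy at B3LYP-D3(BJ)/def2-SVP in the gas phase lies 16.7 kcal/mol above the complex of the two partners; N6-C8 measures 2.29 Å (bond order 0.14), N1-C2 measures 2.40 Å (0.13).

How high is the top of the climb? The calculation gives a barrier of 22.7 kcal/mol above the complex of the two partners, in electronic energy at B3LYP-D3(BJ)/def2-SVP in the gas phase. Beside it stands a barrier of 26.0 kcal/mol above the complex of the two partners, in electronic energy at ωB97M-V/def2-TZVP//B3LYP-D3(BJ)/def2-SVP in the gas phase.

Where does the transition state lie? 53% of the stretch of the path in which the bonds change lies before the transition state. And by the bond orders? Early or late is judged here by the bond orders: on average the two forming bonds have come 42% of their way at the transition state (early under 40%, late over 60%), which makes it central; the place on the way, in per cent of the stretch, is a second measure. Which of the two new bonds has come further there? At the transition state, N1-C2 and N6-C8 are about equally far along.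

Do N1-C2 and N6-C8 change together or one after the other? Along the path N1-C2 and N6-C8 change together. Along the path the bonds change in one stage. At what point is each of them half changed? N6-C8 is half changed at 59% of the stretch of the path in which the bonds change, and N1-C2 is half changed at 58% of that stretch.

Go over the top and look again at N6-C8 and N1-C2. 99% of the way along the stretch of the path in which the bonds change, the electronic energy at B3LYP-D3(BJ)/def2-SVP in the gas phase lies 0.5 kcal/mol below the complex of the two partners; N6-C8 measures 1.55 Å (bond order 0.89), N1-C2 measures 1.58 Å (0.90). At 99% of that stretch the path is not yet at its end: the energy there lies 6.9 kcal/mol above the minimum at the product end of the path. The calculation finds a -7.4 kcal/mol reaction energy between the minima at the two ends of the path, in electronic energy at B3LYP-D3(BJ)/def2-SVP in the gas phase.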